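`Br[C:8]#[C:6][CH2:3][O:7][CH:2]=[CH2:5]`

Study notes, start with the drawing. Bromine sits on C8, the outer end of the triple bond between C8 and C6. C6 carries the methylene C3, C3 carries the ether oxygen O7, and O7 carries the vinyl group made of C2 and C5, with C5 as its free end. So the chain runs C5, C2, O7, C3, C6, C8, and its two ends are the atoms that will meet.

The whole step as drawn: `Br[C:8]#[C:6][CH2:3][O:7][CH:2]=[CH2:5]>>Br[C:8]([CH2:5][CH:2]=[O:7])=[C:6]=[CH2:3]`.

As drawn, from left to right, this step is a propargyl Claisen-type [3,3]-sigmatropic rearrangement to an allene.

Reading the two sides: C5-C8 forms and O7-C3 breaks. C2-O7 gains double-bond character and C5-C2 drops to a single bond, which leaves an aldehyde at C2. C3-C6 gains double-bond character too, and the product has an allene running through C3, C6 and C8, with bromine still on C8. At the transition state the reacting atoms form a ring of six atoms.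

The forecaster assumed a concerted pericyclic step with no charge separation. It reasoned that the linear alkyne would have to bend toward the forming bond and, mistakenly, that C8 would have to pyramidalize (C8 in fact goes from linear to trigonal planar). It expected this to cost more than in the all-alkene case. The forecaster reasoned that the bromine would do little to the transition state.

For the overall energy, the forecaster reasoned that making the carbonyl should pay strongly and that a carbon-carbon bond replacing a carbon-oxygen bond should help. It expected the allene to give part of that back. The bromine on the allene end was thought to be neutral or slightly destabilizing.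

Now for energies. Here the level is ωB97M-V/def2-TZVP//B3LYP-D3(BJ)/def2-SVP in the gas phase, energies are told in electronic energy and a barrier is measured from the reactant at its lowest located minimum, save where something else is named.

The calculation gives this saddle point a 31.6 kcal/mol barrier at ωB97M-V/def2-TZVP//B3LYP-D3(BJ)/def2-SVP in the gas phase, in electronic energy, above the reactant at its lowest located minimum.

The blind forecast of 32.0 kcal/mol for the barrier in electronic energy above the reactant at its lowest located minimum at ωB97M-V/def2-TZVP//B3LYP-D3(BJ)/def2-SVP in the gas phase came out 0.4 kcal/mol too high, which counts as a hit.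

Next question: what does the functional and basis do to the same saddle point?

Keeping the structures of the saddle point and of the minima on both sides as B3LYP-D3(BJ)/def2-SVP gave them, the barrier in electronic energy above the reactant at its lowest located minimum in the gas phase is 27.4 kcal/mol at B3LYP-D3(BJ)/def2-SVP, 31.0 kcal/mol at M06-2X/6-31G(d), 33.4 kcal/mol at M06-2X/def2-TZVP, 32.3 kcal/mol at ωB97X-D/def2-SVP and 31.6 kcal/mol at ωB97M-V/def2-TZVP.

Taking the geometry's own level as the reference, from B3LYP-D3(BJ)/def2-SVP to M06-2X/6-31G(d)//B3LYP-D3(BJ)/def2-SVP the barrier, counted from the reactant at its lowest located minimum, rises by 3.6 kcal/mol; both barriers are in electronic energy in the gas phase.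

Likewise, from B3LYP-D3(BJ)/def2-SVP to M06-2X/def2-TZVP//B3LYP-D3(BJ)/def2-SVP the barrier, counted from the reactant at its lowest located minimum, rises by 6.0 kcal/mol; both barriers are in electronic energy in the gas phase.

And from B3LYP-D3(BJ)/def2-SVP to ωB97X-D/def2-SVP//B3LYP-D3(BJ)/def2-SVP the barrier, counted from the reactant at its lowest located minimum, rises by 4.9 kcal/mol; both barriers are in electronic energy in the gas phase.

Last, where the step leads.

The path ends with a reaction energy of -25.8 kcal/mol at ωB97M-V/def2-TZVP//B3LYP-D3(BJ)/def2-SVP in the gas phase, in electronic energy, between the minima at the two ends of the path.

The geometry's own level has a reaction energy of -27.0 kcal/mol at B3LYP-D3(BJ)/def2-SVP in the gas phase, in electronic energy, between the minima at the two ends of the path.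

My notes also carry a reaction energy of -26.0 kcal/mol at ωB97M-V/def2-TZVP//B3LYP-D3(BJ)/def2-SVP in the gas phase, in electronic energy, between the reactant and the product, each at its lowest located minimum.

The blind forecast of -13.0 kcal/mol for the reaction energy in electronic energy between the reactant and the product, each at its lowest located minimum at ωB97M-V/def2-TZVP//B3LYP-D3(BJ)/def2-SVP in the gas phase came out 13.0 kcal/mol too high.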